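`C[C:4](=[NH:5])[O:8][CH2:6]/[CH:2]=[CH:9]/c1ccccc1`

The ring in which the bonds change holds six atoms at the saddle point, N5, C4, O8, C6, C2 and C9, and it has the chair shape, in the step `C[C:4](=[NH:5])[O:8][CH2:6]/[CH:2]=[CH:9]/c1ccccc1>>C[C:4]([NH:5][C@@H:9](c1ccccc1)[CH:2]=[CH2:6])=[O:8]`. As drawn, from left to right, this step is a [3,3]-sigmatropic rearrangement of an allylic imidate to an amide (the Overman type).

Start on the left of the drawing. O8 links C4 to C6, C4 carries N5 through a double bond, and C2 and C9 share a double bond, with the phenyl ring on C9. On the right, N5 sits on C9 and C4 is the carbonyl carbon of an amide. N5-C9 forms and O8-C6 breaks. C4-O8 rises to a double bond and C6-C2 rises to a double bond. N5-C4 drops to a single bond and C2-C9 drops to a single bond.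

The structures of the saddle point and of the minima on both sides come from an optimisation at B3LYP-D3(BJ)/def2-SVP, and every other level named below is a single point on those structures. What does it cost to reach this saddle point? Where does the product lie against the reactant? How far does each number differ from level to level?

Here the level is B3LYP-D3(BJ)/def2-SVP in the gas phase, energies are told in electronic energy and a barrier is measured from the reactant at its lowest located minimum, save where something else is named. For the passage through the chair, the calculation finds a 37.0 kcal/mol barrier in electronic energy above the reactant at its lowest located minimum at B3LYP-D3(BJ)/def2-SVP in the gas phase. The product end comes out at a -14.8 kcal/mol reaction energy in electronic energy between the reactant and the product, each at its lowest located minimum at B3LYP-D3(BJ)/def2-SVP in the gas phase.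

Next is a change of basis set alone. That change brings a 35.9 kcal/mol barrier in electronic energy above the reactant at its lowest located minimum at B3LYP-D3(BJ)/6-31G(d)//B3LYP-D3(BJ)/def2-SVP in the gas phase and a -12.9 kcal/mol reaction energy in electronic energy between the reactant and the product, each at its lowest located minimum at B3LYP-D3(BJ)/6-31G(d)//B3LYP-D3(BJ)/def2-SVP in the gas phase. Going from B3LYP-D3(BJ)/def2-SVP to B3LYP-D3(BJ)/6-31G(d)//B3LYP-D3(BJ)/def2-SVP, in electronic energy in the gas phase, lowers the barrier, counted from the reactant at its lowest located minimum, by 1.1 kcal/mol.

Now the dispersion term is taken off, on that same basis set. The result is a 39.5 kcal/mol barrier in electronic energy above the reactant at its lowest located minimum at B3LYP/6-31G(d)//B3LYP-D3(BJ)/def2-SVP in the gas phase with a -10.4 kcal/mol reaction energy in electronic energy between the reactant and the product, each at its lowest located minimum at B3LYP/6-31G(d)//B3LYP-D3(BJ)/def2-SVP in the gas phase. Going from B3LYP-D3(BJ)/def2-SVP to B3LYP/6-31G(d)//B3LYP-D3(BJ)/def2-SVP, in electronic energy in the gas phase, raises the barrier, counted from the reactant at its lowest located minimum, by 2.5 kcal/mol.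

Another functional on the same basis set comes next. That level returns a 44.6 kcal/mol barrier in electronic energy above the reactant at its lowest located minimum at M06-2X/6-31G(d)//B3LYP-D3(BJ)/def2-SVP in the gas phase and a -12.3 kcal/mol reaction energy in electronic energy between the reactant and the product, each at its lowest located minimum at M06-2X/6-31G(d)//B3LYP-D3(BJ)/def2-SVP in the gas phase. Going from B3LYP-D3(BJ)/def2-SVP to M06-2X/6-31G(d)//B3LYP-D3(BJ)/def2-SVP, in electronic energy in the gas phase, raises the barrier, counted from the reactant at its lowest located minimum, by 7.6 kcal/mol.

The last two levels share a further functional and differ in basis set. The first of them, on the basis set of the geometry, gives a 40.5 kcal/mol barrier in electronic energy above the reactant at its lowest located minimum at PBE0-D3(BJ)/def2-SVP//B3LYP-D3(BJ)/def2-SVP in the gas phase and a -16.1 kcal/mol reaction energy in electronic energy between the reactant and the product, each at its lowest located minimum at PBE0-D3(BJ)/def2-SVP//B3LYP-D3(BJ)/def2-SVP in the gas phase. Going from B3LYP-D3(BJ)/def2-SVP to PBE0-D3(BJ)/def2-SVP//B3LYP-D3(BJ)/def2-SVP, in electronic energy in the gas phase, raises the barrier, counted from the reactant at its lowest located minimum, by 3.5 kcal/mol. The second gives a 38.8 kcal/mol barrier in electronic energy above the reactant at its lowest located minimum at PBE0-D3(BJ)/def2-TZVP//B3LYP-D3(BJ)/def2-SVP in the gas phase alongside a -13.7 kcal/mol reaction energy in electronic energy between the reactant and the product, each at its lowest located minimum at PBE0-D3(BJ)/def2-TZVP//B3LYP-D3(BJ)/def2-SVP in the gas phase. Going from B3LYP-D3(BJ)/def2-SVP to PBE0-D3(BJ)/def2-TZVP//B3LYP-D3(BJ)/def2-SVP, in electronic energy in the gas phase, raises the barrier, counted from the reactant at its lowest located minimum, by 1.8 kcal/mol.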